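What do people mean by "the barrier" of a step, when I keep finding several numbers for the same one?

Take a real case and read the drawing with me: `CC(=O)O/[CH:3]=[CH:5]\[CH2:1][N:9]=[N+:7]=[N-:2]>>CC(=O)O[C@H:3]([CH:5]=[CH2:1])[N:2]=[N+:7]=[N-:9]`. In the reactant, C3 bears the acetoxy group and C1 is a methylene bearing the azide through N9, while N2 is the free end of that azide. C5 stands between the two carbons. N2-C3 forms and N9-C1 breaks; C1-C5 rises to a double bond and C5-C3 drops to a single bond. So the azide ends up on C3, beside the acetoxy group, and C1 becomes the end of a vinyl group.

The step drawn here, read from left to right, is a [3,3]-sigmatropic shift of an allylic azide (Winstein rearrangement).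

Now your question, in pieces. How high does the saddle point stand above the reactant? Does that height move when you change the kind of energy, the level of theory or the surroundings? We need a reference point. For what comes, unless the sentence names something else, read every energy as electronic energy at ωB97M-V/def2-TZVP on geometries from B3LYP-D3(BJ)/def2-SVP in the gas phase and every barrier as measured from the reactant at its lowest located minimum. On that footing the step has a barrier that comes to 27.3 kcal/mol above the reactant at its lowest located minimum, in electronic energy at ωB97M-V/def2-TZVP//B3LYP-D3(BJ)/def2-SVP in the gas phase.

Start from that bare electronic energy and go one kind at a time. Next comes a barrier that comes to 25.9 kcal/mol above the reactant at its lowest located minimum, in electronic energy with zero-point energy at ωB97M-V/def2-TZVP//B3LYP-D3(BJ)/def2-SVP in the gas phase.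

The enthalpy of activation is the heat that must go in, at constant pressure, to carry the reactant up to the saddle point. For this step you get a barrier that comes to 25.5 kcal/mol above the reactant at its lowest located minimum, in enthalpy at ωB97M-V/def2-TZVP//B3LYP-D3(BJ)/def2-SVP in the gas phase.

Then the step shows a barrier that comes to 27.2 kcal/mol above the reactant at its lowest located minimum, in free energy (harmonic, 1 atm) at ωB97M-V/def2-TZVP//B3LYP-D3(BJ)/def2-SVP in the gas phase. Change the treatment of the low modes and you read a barrier that comes to 26.6 kcal/mol above the reactant at its lowest located minimum, in free energy (low modes after Grimme, 1 atm) at ωB97M-V/def2-TZVP//B3LYP-D3(BJ)/def2-SVP in the gas phase. Return to the harmonic treatment, change the standard state, and the step has a barrier that comes to 27.2 kcal/mol above the reactant at its lowest located minimum, in free energy (harmonic, 1 M) at ωB97M-V/def2-TZVP//B3LYP-D3(BJ)/def2-SVP in the gas phase.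

Now turn to the level of theory. Keeping the structures of the saddle point and of the minima on both sides as B3LYP-D3(BJ)/def2-SVP gave them, the barrier in electronic energy above the reactant at its lowest located minimum in the gas phase is 25.5 kcal/mol at B3LYP-D3(BJ)/def2-SVP, 28.0 kcal/mol at M06-2X/6-311+G(d,p), 26.1 kcal/mol at PBE0-D3(BJ)/def2-TZVP and 27.3 kcal/mol at ωB97M-V/def2-TZVP. Taken one at a time, from B3LYP-D3(BJ)/def2-SVP to M06-2X/6-311+G(d,p)//B3LYP-D3(BJ)/def2-SVP the barrier, counted from the reactant at its lowest located minimum, rises by 2.5 kcal/mol; both barriers are in electronic energy in the gas phase. Likewise, from B3LYP-D3(BJ)/def2-SVP to PBE0-D3(BJ)/def2-TZVP//B3LYP-D3(BJ)/def2-SVP the barrier, counted from the reactant at its lowest located minimum, moves by 0.6 kcal/mol: the two values count as about the same; both barriers are in electronic energy in the gas phase.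

The surroundings come last. At B3LYP-D3(BJ)/def2-SVP, in electronic energy, the SMD (solvation model based on density) continuum model of acetonitrile in place of the gas phase lowers the barrier, counted from the reactant at its lowest located minimum, by 2.6 kcal/mol. For the other solvent, at B3LYP-D3(BJ)/def2-SVP, in electronic energy, the SMD (solvation model based on density) continuum model of toluene in place of the gas phase lowers the barrier, counted from the reactant at its lowest located minimum, by 1.2 kcal/mol.

And where does the step lead? The path closes on a reaction energy of -1.1 kcal/mol between the minima at the two ends of the path, in electronic energy at ωB97M-V/def2-TZVP//B3LYP-D3(BJ)/def2-SVP in the gas phase. The calculation also gives a reaction energy of 1.0 kcal/mol between the minima at the two ends of the path, in electronic energy at B3LYP-D3(BJ)/def2-SVP in the gas phase.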